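`CC[C@@:7]1(c2cccc(C#N)c2)[CH2:2][C:6](=O)[O:5]1>>CC[C:7](c1cccc(C#N)c1)=[CH2:2].O=[C:6]=[O:5]`

`CC[C@@:7]1(C2CC2)[CH2:2][C:6](=O)[O:5]1>>CC[C:7](C1CC1)=[CH2:2].O=[C:6]=[O:5]`

The two reactions drawn here belong to one class: read from left to right, each is a loss of carbon dioxide from a beta-lactone ([2+2] cycloreversion to an alkene).

What stays the same in the 3-cyanophenyl member and the cyclopropyl member is the whole reacting core. Each starting molecule is built on a four-membered lactone ring of three carbons and one oxygen. Going round that ring, C7 is a quaternary carbon, C2 is a methylene carbon, C6 is the carbonyl carbon, and O5 is the ring oxygen that links C6 back to C7. An ethyl group sits on C7 in both molecules.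

Two ring bonds break in each reaction: C2-C6 and C7-O5. C2-C7 rises to a double bond, and O5-C6 rises to a double bond. The ring therefore comes apart into two products. C2 and C7 end up in an alkene, with C2 as its methylene end and C7 still carrying the ethyl group. C6 and O5 leave with the carbonyl oxygen as carbon dioxide.

The one group that is changed is the second substituent on C7, an atom that loses a bond in the reaction. In the 3-cyanophenyl member it is a benzene ring joined to C7 through one ring carbon, with a cyano group at the meta position, further off from the reacting atoms. In the cyclopropyl member it is a cyclopropane ring, joined to C7 through one of its carbons.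

The kind of energy and the medium stay the same throughout: electronic energy, in the gas phase; the two barriers have one kind of zero: the reactant at its lowest located minimum; two barriers that lie 1.0 kcal/mol or less apart count as too close to call; each structure is the one optimised at B3LYP-D3(BJ)/def2-SVP, whatever the level of its energy.

For the 3-cyanophenyl member the barrier at B3LYP-D3(BJ)/def2-SVP is 33.9 kcal/mol, for the cyclopropyl member it is 31.4 kcal/mol; the cyclopropyl member's is the lower by 2.5 kcal/mol.

At B3LYP-D3(BJ)/def2-TZVP the barrier is 30.1 kcal/mol for the 3-cyanophenyl member and 26.7 kcal/mol for the cyclopropyl member; the cyclopropyl member's is the lower by 3.4 kcal/mol.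

The change from B3LYP-D3(BJ)/def2-SVP to B3LYP-D3(BJ)/def2-TZVP moves the 3-cyanophenyl member's barrier by -3.8 kcal/mol and the cyclopropyl member's by -4.7 kcal/mol: the gap (the cyclopropyl member's barrier less the 3-cyanophenyl member's) goes from -2.5 kcal/mol to -3.4 kcal/mol and so moves by 0.9 kcal/mol.

Among 196 counted pairs that 106 reactions of the class form, a single barrier moves by a median of 3.4 kcal/mol, the gap of a pair by a median of 0.5 kcal/mol, signs left aside; eight of ten gaps keep within 1.0 kcal/mol; the order that is called at B3LYP-D3(BJ)/def2-SVP, in 151 pairs, stands at B3LYP-D3(BJ)/def2-TZVP in 140, is turned round in none and is too close to call in 11; the count holds this pair too.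

Turning to a further pair of the class, carry the gap over from B3LYP-D3(BJ)/def2-SVP to B3LYP-D3(BJ)/def2-TZVP unchanged and allow 1.0 kcal/mol, which covers eight cases of ten; the barriers themselves move at least twice as far: 3.4 kcal/mol in the median against 0.5 kcal/mol; none of these numbers says how accurate either level is.

With 0.9 kcal/mol, the move of this pair's gap lies within the 1.0 kcal/mol that eight of ten keep; the pair's order holds: the cyclopropyl member has the lower barrier at B3LYP-D3(BJ)/def2-SVP and at B3LYP-D3(BJ)/def2-TZVP.

How often such an estimate holds was counted on some computed cases of the class; for further cases it may hold less often.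

B3LYP-D3(BJ)/def2-TZVP puts the barriers too low: on the same geometries ωB97M-V/def2-TZVP gives 39.4 kcal/mol for the 3-cyanophenyl member and 35.6 kcal/mol for the cyclopropyl member.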